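What changes between the two sides of this step, atom by atom and bond by bond, and where does the step stand in its class?

In the reactant `N#CC[C:2](=[CH2:6])[N-:3][N+:8]#[C:5]c1ccccc1`, a phenyl group sits on C5 and a cyanomethyl group sits on C2, next to the methylene end C6. The product is `N#CC[C:2]1=[N:3][N:8]=[C:5](c2ccccc2)[CH2:6]1`. The step drawn here, read from left to right, is a 1,5-electrocyclisation of an N-vinyl nitrile imine.

The two molecules are isomers: the reactant is an open chain, and the product is a ring compound. In the reactant, C2 is joined to C6 by a double bond and to N3 by a single bond. N3 bears a formal negative charge and N8 a formal positive charge, and N8 is joined to C5 by a triple bond. The product carries no formal charges, and its five-membered ring consists of C2, N3, N8, C5 and C6. The new bond is C5-C6, and it closes that ring. No pair of atoms bonded in the reactant stands apart in the product. C2-C6 drops to a single bond, and N3-C2 rises to a double bond. C5-N8, triple in the reactant, is double in the product. C6, a chain end in the reactant, is the ring methylene between C2 and C5 in the product.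

A reaction energy is the difference between the reactant and the product, each at its lowest located minimum; the energies are electronic, in the gas phase; one set of geometries, optimised at B3LYP-D3(BJ)/def2-SVP, serves both levels. At B3LYP/def2-SVP this step's reaction energy is -35.8 kcal/mol; at B3LYP-D3(BJ)/def2-SVP it is -37.7 kcal/mol; the shift is -1.9 kcal/mol. For this class (133 counted steps), shifts run from -2.1 kcal/mol to -0.7 kcal/mol in eight cases of ten, with a median of -1.5 kcal/mol; this step is among those counted and lies inside that span. As to a further step of the class, take 1.5 kcal/mol off the value at B3LYP/def2-SVP, and the result estimates that step's reaction energy at B3LYP-D3(BJ)/def2-SVP, allowing 0.8 kcal/mol, that span's farthest reach from its median; the margin tells how well the one level can stand in for the other in this class, not how accurate either is. Worked on this step, -35.8 kcal/mol less 1.5 kcal/mol makes -37.3 kcal/mol, against -37.7 kcal/mol at B3LYP-D3(BJ)/def2-SVP; the difference, 0.4 kcal/mol, is inside the margin. On the same geometries the more reliable ωB97M-V/def2-TZVP gives this step a reaction energy of -48.6 kcal/mol.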